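Notes to self on `C/[N+:2]([CH2-:1])=[CH:7]\C#N.Br[C:8]#[CH:3]>>C[N:2]1[CH2:1][C:8](Br)=[CH:3][C@@H:7]1C#N`. Read the drawing before anything else. In `C/[N+:2]([CH2-:1])=[CH:7]\C#N` the nitrogen N2 carries a methyl group and sits between two carbon ends: C1 is a bare methylene with the formal negative charge, C7 bears the cyano group. In `Br[C:8]#[CH:3]` the bromine is on C8 and C3 has only its hydrogen. C7-C3 forms and C1-C8 forms, so a ring closes; the product `CN1CC(Br)=C[C@@H]1C#N` is a five-membered ring with one double bond left in it.

Structures-only reasoning, before any number. The forecaster reasoned that this kind of dipole is among the most reactive ones, with frontier orbitals lying high and close together. It reasoned that bromine makes C8 the more electrophilic alkyne carbon, so that pairing it with the unsubstituted C1 should be the natural match. A terminal alkyne was thought to put nothing in the way. A low barrier was therefore expected. For the reaction energy the forecaster argued that two sigma bonds are bought with one pi bond and the delocalised ylide, that the charge separation is quenched, and that the surviving double bond should sit relaxed in the ring. A strongly negative value was expected.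

Convention for what comes next: barriers are counted from the separated molecules; unless something else is named they are given in electronic energy, in the gas phase, at ωB97M-V/def2-TZVP//B3LYP-D3(BJ)/def2-SVP. On that footing the saddle point has a barrier in electronic energy above the separated molecules at ωB97M-V/def2-TZVP//B3LYP-D3(BJ)/def2-SVP in the gas phase that comes to 1.6 kcal/mol. The blind forecast of 9.5 kcal/mol for the barrier in electronic energy above the separated molecules at ωB97M-V/def2-TZVP//B3LYP-D3(BJ)/def2-SVP in the gas phase lies 7.9 kcal/mol over the calculated value. The products side comes out with a -83.6 kcal/mol reaction energy in electronic energy between the separate, relaxed molecules of the two sides at ωB97M-V/def2-TZVP//B3LYP-D3(BJ)/def2-SVP in the gas phase. About that energy, the blind forecast of -63.0 kcal/mol for the reaction energy in electronic energy between the separate, relaxed molecules of the two sides at ωB97M-V/def2-TZVP//B3LYP-D3(BJ)/def2-SVP in the gas phase lies 20.6 kcal/mol over the calculated value.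

Now the same saddle point in other kinds of energy. Going from electronic energy to electronic energy with zero-point energy at B3LYP-D3(BJ)/def2-SVP in the gas phase moves the barrier, counted from the separated molecules, by 1.0 kcal/mol, which counts as about the same. Going from electronic energy to enthalpy at B3LYP-D3(BJ)/def2-SVP in the gas phase moves the barrier, counted from the separated molecules, by 0.5 kcal/mol, which counts as about the same. Then the free energy: the calculation gives a barrier in free energy (harmonic, 1 atm) above the separated molecules at ωB97M-V/def2-TZVP//B3LYP-D3(BJ)/def2-SVP in the gas phase that comes to 13.2 kcal/mol. The low-mode treatment after Grimme places each vibration's entropy between that of a harmonic oscillator and that of a free rotor, closer to the rotor the softer the vibration, while zero-point energy and enthalpy stay harmonic. With it one finds a barrier in free energy (low modes after Grimme, 1 atm) above the separated molecules at ωB97M-V/def2-TZVP//B3LYP-D3(BJ)/def2-SVP in the gas phase that comes to 13.8 kcal/mol. Changing the standard state as well leaves a barrier in free energy (low modes after Grimme, 1 M) above the separated molecules at ωB97M-V/def2-TZVP//B3LYP-D3(BJ)/def2-SVP in the gas phase that comes to 11.9 kcal/mol.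

Same geometries, other levels: the barrier in electronic energy above the separated molecules in the gas phase, always with the saddle point and the minima on both sides as optimised at B3LYP-D3(BJ)/def2-SVP, comes to -1.0 kcal/mol at B3LYP-D3(BJ)/def2-SVP, 4.5 kcal/mol at B3LYP/6-31G(d), 1.0 kcal/mol at B3LYP-D3(BJ)/def2-TZVP, -1.6 kcal/mol at PBE0-D3(BJ)/def2-SVP and 1.6 kcal/mol at ωB97M-V/def2-TZVP. Against the geometry's own level, set against B3LYP-D3(BJ)/def2-SVP, B3LYP/6-31G(d)//B3LYP-D3(BJ)/def2-SVP raises the barrier, counted from the separated molecules, by 5.4 kcal/mol, both in electronic energy in the gas phase. Solvent models to finish. Going from the gas phase to the SMD (solvation model based on density) continuum model of acetonitrile at B3LYP-D3(BJ)/def2-SVP, in electronic energy, raises the barrier, counted from the separated molecules, by 1.7 kcal/mol. Going from the gas phase to the SMD (solvation model based on density) continuum model of toluene at B3LYP-D3(BJ)/def2-SVP, in electronic energy, moves the barrier, counted from the separated molecules, by 0.7 kcal/mol, which counts as about the same.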